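Two groups sit next to the reacting atoms of this ring, and the reaction as drawn carries both of them through: `FC(F)(F)[c:8]1[n:5][n:4][n:9](C2OCCO2)[n:2]1>>FC(F)(F)[C:8]#[N+:2][N-:9]C1OCCO1.[N:5]#[N:4]`. The trifluoromethyl group stands on C8, the one carbon of the five-membered ring, and C8 is bonded to N5 and N2. The other four ring atoms are nitrogen, and the reactant is a tetrazole. N9 carries the second group, a dioxolane ring joined through its carbon between the two oxygen atoms, and N9 is bonded to N4 and N2. N2 thus stands between C8 and N9 and bears no substituent, while N4 and N5 are bonded to each other and bear none either.

Reading round the ring gives the sequence C8, N5, N4, N9, N2, and the products as drawn divide this sequence into two parts. N4 and N5 leave as dinitrogen, `[N:5]#[N:4]`. Two bonds must break for that: C8-N5 and N9-N4. The three ring atoms that stay, C8, N2 and N9, make up the open chain of the nitrile imine `FC(F)(F)[C:8]#[N+:2][N-:9]C1OCCO1`, in which C8 is triple-bonded to N2, N2 bears a formal positive charge and N9 a formal negative charge. The reactant is neutral, and so is each product, the two formal charges of the chain cancelling within it. The trifluoromethyl group stays on C8 and the dioxolane ring stays on N9. Every bond of the products joins atoms already bonded in the reactant, and the step is a ring opening with loss of a small molecule. One saddle point connects the closed ring to the chain and dinitrogen. How high is the barrier at that saddle point?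

No structure was relaxed in a solvent: each number there rests on single points at the gas-phase geometries and is set against the gas phase; energies are electronic, at B3LYP-D3(BJ)/def2-SVP, the barrier counted from the minimum at the reactant end of the path; 0.5 kcal/mol or less counts as about the same. For this loss of dinitrogen from the ring, the calculation gives a barrier of 42.7 kcal/mol in the gas phase. In acetonitrile the conductor-like model raises the barrier by 2.5 kcal/mol and SMD raises it by 3.9 kcal/mol. In toluene the conductor-like model raises the barrier by 1.4 kcal/mol and SMD raises it by 2.4 kcal/mol. Of the two solvents in the conductor-like model, acetonitrile gives the higher barrier, by 1.1 kcal/mol. The trifluoromethyl group and the dioxolane ring stand outside the bonds that change in this step. The charges are IAO charges. The labelled atoms are the ring carbon C8 and the ring nitrogens N2, N4, N5 and N9: C8-N5 and N9-N4 break, while C8-N2, N4-N5 and N2-N9 gain bond order. Signs aside, the labelled atoms bear 0.41 e less charge at the transition state than at the reactant end of the path. In every 100 steps computed alike whose labelled atoms bear over 0.10 e less charge, signs aside, at the transition state, acetonitrile in the conductor-like model lowers the barrier in 31, raises it in 34 and leaves it about the same in 35: this step belongs to the 34 with the higher barrier; in SMD acetonitrile raises this step's barrier.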